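Notes to self on a carbon shift across a propargyl frame. What the forecaster could see: the two drawn structures, the bonds that change, the level and the medium. What it could not see: any number from the calculation.

The structures, read plainly. The reactant is `[H]/N=[CH:3]\[C@@H:2](C)[C:7]#[CH:9]` and the product is `[H]/N=[CH:3]\[CH:9]=[C:7]=[CH:2]C`. In the reactant the imine carbon C3 is bonded to C2, which also bears a methyl group and the alkyne carbon C7; C9 is the terminal alkyne carbon with one hydrogen. In the product C3 is bonded to C9. So C3-C2 breaks and C3-C9 forms. The triple bond C9-C7 drops to a double bond, and C2-C7 rises to a double bond, which gives the allene. No hydrogen changes its place. The four reacting atoms C3, C2, C7 and C9 make up a ring of four at the saddle point.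

Now the forecast. The forecaster reasoned that C3 would have to bridge C2 and C9 at the same moment. It reasoned that the gap between those two carbons, fixed by the linear alkyne, should decide the size of both partial bonds. The forecaster argued that the methyl group on C2 and the lone hydrogen on C9 would disturb the balance only slightly, so it expected the two partial bonds to be almost equal, with the breaking one expected to be a touch longer. For the barrier the forecaster reasoned that a whole carbon-carbon single bond would have to be given up with only weak bonding in the bridged arrangement to pay for it, and it expected the climb to reflect that. The forecaster thought the swap of a terminal alkyne for a conjugated allene should leave the two sides close in energy, and it concluded that the transition state should be central.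

Now the calculation, geometry before energy. The saddle point shows C3-C2 at 2.18 Å and C3-C9 at 2.11 Å at the transition state. For the bonding I need a convention: the charges are IAO charges and the bond orders are of Wiberg's kind, in the IAO basis, at B3LYP-D3(BJ)/def2-SVP on the data set's geometries. The breaking and forming bonds come out with a C3-C2 bond order of 0.31 at the transition state and a C3-C9 bond order of 0.32. The alkyne frame shows a C9-C7 bond order of 2.21 and a C2-C7 bond order of 1.33. On how far each has come: C3-C2 has made 70% of its change in bond order, and C3-C9 has made 28% of its change in bond order. C3-C2 is further along than C3-C9 at the transition state. Averaged over the pair, the two forming and breaking bonds have made 49% of their change in bond order on average at the transition state. The charges worth noting are C3 with a charge of 0.17 e, C9 with a charge of -0.31 e and C2 with a charge of -0.23 e.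

For the energies, the convention: barriers are counted from the reactant as the data set optimised it on its own; unless something else is named they are given in electronic energy, in the gas phase, at B3LYP-D3/TZVP. The energies are the RGD1 data set's own, at B3LYP-D3/TZVP; the set assigned the saddle point to this reaction with a trained classifier and reports no path followed from it at a DFT level; bond orders and charges are ours, at B3LYP-D3(BJ)/def2-SVP on the data set's geometries. The data set lists this step in the opposite direction: the side told here as the reactant is the one that it lists as the product, and the barrier told here is counted from the data set's own energies of the saddle point and of that side. The calculation gives a barrier in electronic energy at B3LYP-D3/TZVP in the gas phase (above the reactant as the data set optimised it on its own) that comes to 73.2 kcal/mol. Between the two sides it gives a reaction energy in electronic energy at B3LYP-D3/TZVP in the gas phase (between the molecules of the two sides, each as the data set optimised it on its own) that comes to -9.3 kcal/mol. At this level the calculation makes the step more downhill than the forecaster's guess of two sides close in energy. For the way back it gives a reverse barrier of 82.6 kcal/mol in electronic energy at B3LYP-D3/TZVP in the gas phase (above the product as the data set optimised it on its own).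

The verdicts, item by item. On the breaking bond: the blind forecast of 2.15 Å for C3-C2 at the transition state came out 0.03 Å too short, which counts as a hit. On the forming bond: the forecast of 2.10 Å for C3-C9 came out 0.01 Å too short, which counts as a hit. On the position of the saddle point: the blind forecast that the transition state would be central holds: the transition state is central. On the barrier: the blind forecast of 46.0 kcal/mol for the barrier in electronic energy at B3LYP-D3/TZVP in the gas phase (above the reactant as the data set optimised it on its own) came out 27.2 kcal/mol too low.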